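Student: In `COCc1ccc[n:8]c1.[CH2:5]1[O:6][O:4]1>>COCc1ccc[n+:8]([O-:6])c1.[CH2:5]=[O:4]`, which bonds are made and broken, and how high is the barrier?

Tutor: N8-O6 has to form, and O6-O4 and O6-C5 have to break. As drawn, from left to right, this step is an oxidation of a pyridine at nitrogen to its N-oxide by a dioxirane. Take the two molecules in turn. The pyridine `COCc1ccc[n:8]c1` has a six-membered ring of five carbons and one nitrogen, N8. N8 is bonded to two ring carbons and carries no hydrogen and no formal charge. A methoxymethyl group stands on a ring carbon, with one ring carbon between that position and N8. The methylene carbon of the group is the atom joined to the ring, and the oxygen of the group carries a methyl group. The dioxirane `[CH2:5]1[O:6][O:4]1` is a three-membered ring of C5, O4 and O6. C5 is a methylene carbon with two hydrogens, and it is joined to both oxygens. O4 and O6 are also joined to each other, and neither carries a formal charge. In the N-oxide `COCc1ccc[n+:8]([O-:6])c1`, N8 bears O6, with a positive formal charge on N8 and a negative one on O6. O4-C5 rises to a double bond, and the second product, `[CH2:5]=[O:4]`, is formaldehyde, with C5 still bearing its two hydrogens.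

Measured from the separated molecules, the two barriers share one level, B3LYP-D3(BJ)/def2-SVP, which also gave geometries and harmonic frequencies; each gas counts as ideal, 1 atm, 298.15 K; in this class two molecules meet at the saddle point. Zero-point energy, thermal enthalpy and entropy all change on the way up; the first two changes, and minus the temperature times the third, make the electronic barrier a free energy of activation. A barrier of 20.2 kcal/mol in free energy stands beside this step's electronic barrier of 10.0 kcal/mol: the correction is +10.2 kcal/mol. The entropy term alone comes to +10.4 kcal/mol: at the saddle point two molecules move as one unit, and free motion has turned into vibration. The corrections of 33 counted steps of the class have a median of +11.9 kcal/mol; four fifths lie from +9.9 kcal/mol to +12.5 kcal/mol; the step told here lies inside that range. A margin of 2.0 kcal/mol around the electronic barrier plus 11.9 kcal/mol took in at least four in five of these steps: keep it for a further step. On this step the rule predicts 21.9 kcal/mol, the calculation finds 20.2 kcal/mol, 1.7 kcal/mol away, inside the margin.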